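`CS(=O)(=O)[N:1]=[N+:3]=[N-:9].FC(F)(F)[C:5]#[CH:7]`

We have two bonds to make on this board, N1-C5 and N9-C7, in `CS(=O)(=O)[N:1]=[N+:3]=[N-:9].FC(F)(F)[C:5]#[CH:7]>>CS(=O)(=O)[n:1]1[n:3][n:9][cH:7][c:5]1C(F)(F)F`. Nothing is drawn as breaking: every atom of the two molecules stays in the product. As drawn, from left to right, this step is a 1,3-dipolar cycloaddition of an azide to an alkyne.

Let us walk along the structures. N1 is the azide nitrogen that carries the sulfonyl group, N3 is the middle nitrogen, and N9 is the terminal one. On the alkyne, C5 bears the trifluoromethyl group and C7 bears the hydrogen. The product closes a five-membered ring through N1, N3, N9, C7 and C5. The sulfonyl group on N1 and the trifluoromethyl group on C5 end up on neighbouring ring atoms, joined by the new N1-C5 bond. C5-C7 is a triple bond in the alkyne and a ring bond in the product.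

The energies need a path, and a path needs a level. The saddle point between these two sides, with the minima on both sides, was optimised at B3LYP-D3(BJ)/def2-SVP in the gas phase; every other level here is a single point on those geometries. How high is that saddle point? How far does its height differ from level to level? And how far apart do the two ends of the step lie? Unless the sentence names something else, read every energy as electronic energy at B3LYP-D3(BJ)/def2-SVP in the gas phase and every barrier as measured from the separated molecules.

We start with the shifts, before any barrier goes on the board. The first neighbour to try keeps the basis set in its name. With B3LYP-D3(BJ)/def2-SVP as the reference, B3LYP/def2-SVP//B3LYP-D3(BJ)/def2-SVP gives a barrier, counted from the separated molecules, that is 6.5 kcal/mol higher, in electronic energy in the gas phase. Next we replace both the functional and the basis set in the name. With B3LYP-D3(BJ)/def2-SVP as the reference, ωB97X-D/6-311+G(d,p)//B3LYP-D3(BJ)/def2-SVP gives a barrier, counted from the separated molecules, that is 6.9 kcal/mol higher, in electronic energy in the gas phase.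

Now the barriers themselves, in that same order, beginning from the reference. The barrier in electronic energy above the separated molecules in the gas phase, always with the saddle point and the minima on both sides as optimised at B3LYP-D3(BJ)/def2-SVP, comes to 12.5 kcal/mol at B3LYP-D3(BJ)/def2-SVP, 19.0 kcal/mol at B3LYP/def2-SVP and 19.4 kcal/mol at ωB97X-D/6-311+G(d,p).

One more quantity remains for the board: the gap in energy between the two ends of the step. We begin with a reaction energy of -67.9 kcal/mol in electronic energy between the separate, relaxed molecules of the two sides at B3LYP-D3(BJ)/def2-SVP in the gas phase. Beside it we write a reaction energy of -61.0 kcal/mol in electronic energy between the separate, relaxed molecules of the two sides at B3LYP/def2-SVP//B3LYP-D3(BJ)/def2-SVP in the gas phase. The last entry is a reaction energy of -66.2 kcal/mol in electronic energy between the separate, relaxed molecules of the two sides at ωB97X-D/6-311+G(d,p)//B3LYP-D3(BJ)/def2-SVP in the gas phase.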